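A: Which bonds change in this step? `c1ccc2c(N3CCCCC3)nnc(-c3cc[c:3]([I:1])cc3)c2c1.[Cu:2]<-1([N:4]2C(CCC2)=O)<-[n]2ccccc2-c2cccc[n]21>>[Cu:2]<-1(<-[n]2ccccc2-c2cccc[n]12)([c:3]1ccc(cc1)-c1c2c(cccc2)c(nn1)N1CCCCC1)([N:4]1C(=O)CCC1)[I:1]`

B: In the drawing Cu2-C3 and Cu2-I1 form while C3-I1 breaks. In kind, the step is an oxidative addition of an aryl halide to a neutral copper complex.

A: What sits on the metal?

B: The ligands of Cu2 at the start include bipyridine and a deprotonated pyrrolidinone. The bipyridine holds Cu2 through both ring nitrogens, and N4 has a carbonyl carbon as its neighbour in the ring. On the other partner, C3 carries I1 on a benzene ring, and that ring is joined to a phthalazine bearing a piperidine through its nitrogen. The two molecules make up one complex at the start. The aryl halide is not yet bound to Cu2 at the start, and its approach is part of the climb.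

A: How was it computed?

B: The source of the energies and coordinates is OrbMol v2, which is a neural network potential. All three points were computed with paired spins, as a singlet.

A: The forecaster saw the structures, the type of step, the method and a remark on the start, but no number. The forecaster took Cu2 for an electron-rich centre, with the anionic amide nitrogen N4 as a strong donor whose carbonyl drew off some of the charge, and reasoned that this lifted the filled metal orbitals and let Cu2 push density into the carbon-iodine antibonding orbital, while the accepting bipyridine tempered that push. The forecaster judged the aryl iodide moderately activated, for the electron-poor diazine ring lowered that antibonding orbital and the piperidine on its far side offset this only slightly. It expected iodide, soft and easily departing, to give a readier break of C3-I1 than any lighter halide. The forecaster pictured a concerted saddle point with C3 and I1 arriving on Cu2 together, the metal bending from its planar arrangement toward a crowded one, and judged the cost substantial: copper gives up further electrons only reluctantly, dispersion contact between the arene and the complex favoured the start, and charge separation at the transition state found little stabilisation in isolation. The copper product was placed uphill, the new bonds to Cu2 failing to repay the lost carbon-iodine bond and the strained coordination. The forecaster reasoned that an uphill step suggested a late saddle point, with the bond from Cu2 to C3 almost formed and C3-I1 well stretched.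

B: Now the calculation. C3-I1 moves from 2.09 Å in the first minimum to 2.40 Å at the saddle point and to 3.31 Å in the second minimum. Cu2-C3 is 2.06 Å at the saddle point and 1.90 Å in the second minimum. At the saddle point Cu2-I1 is 2.54 Å, in the second minimum 2.55 Å.

A: And the angles?

B: At the saddle point the angle C3-Cu2-I1 is 62°, in the second minimum 95°. The angle N4-Cu2-C3 is 99° in the transition structure and 82° in the second minimum.

A: What about the energies?

B: OrbMol v2 aims to copy ωB97M-V/def2-TZVPD, and a small network trained at this level on like steps corrected its electronic energies.

A: First the bond to the amide.

B: At the transition state Cu2-N4 is 1.98 Å, in the second minimum 1.90 Å.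

A: Now the energies.

B: Barriers count from the starting form, in gas-phase electronic energy. The path needs a climb of 27.5 kcal/mol to the saddle point. Only one starting arrangement and conformer of the partners was followed. The step ends 23.0 kcal/mol above its start, which leaves 4.5 kcal/mol for the reverse step. The other steps of the cycle were left out.

A: And the verdicts on the forecast?

B: On the barrier the forecaster gave 27.0 kcal/mol, which is 0.5 kcal/mol too low. The guess of 9.0 kcal/mol for the end minus the start lay 14.0 kcal/mol too low. The forecast of 2.00 Å for Cu2-C3 in the transition state was 0.06 Å too short. For C3-I1 at the saddle the guess, 2.40 Å, equals what was computed.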